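`COC(=O)c1ccc([C@@H:2]([CH:9]=[CH2:8])[O:7][C:6]#[N:3])cc1`

Where along its path does the saddle point of this step lie, and how does it stand among the steps of its kind?

Let us begin with what the drawing offers. C2 carries one hydrogen, a benzene ring, the oxygen O7 and the vinyl carbon C9. The benzene ring bears a methyl ester group at the position opposite C2. C9 has one hydrogen and is double-bonded to C8, a methylene end with two hydrogens. So the only group beyond hydrogen along the three-carbon chain C2, C9, C8 stands on C2, which is both allylic and benzylic, and C2 is drawn as a stereocentre. O7 links C2 to C6, the carbon of the cyano group, and C6 is triple-bonded to the terminal nitrogen N3. Here is the whole step as drawn: `COC(=O)c1ccc([C@@H:2]([CH:9]=[CH2:8])[O:7][C:6]#[N:3])cc1>>COC(=O)c1ccc(/[CH:2]=[CH:9]\[CH2:8][N:3]=[C:6]=[O:7])cc1`.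

The step drawn here, read from left to right, is a [3,3]-sigmatropic rearrangement of an allylic cyanate or thiocyanate to an isocyanate or isothiocyanate.

Now read the two sides atom by atom. On the left O7 is bonded to C2 and C6; on the right it is the terminal oxygen, bonded to C6 alone. So the O7-C2 bond breaks. On the left N3 is bonded to C6 alone; on the right it also holds C8. So N3-C8 is the new bond, and it forms at the methylene end of the vinyl group. One bond forms and one breaks, and the bonds between them are redrawn. C9-C8 is double on the left and single on the right, while C2-C9 is single on the left and double on the right. On the other side of the reacting atoms, N3-C6 is triple on the left and double on the right, and C6-O7 is single on the left and double on the right.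

The product is therefore an isocyanate whose nitrogen sits on the methylene C8. C2 is no longer a stereocentre: it is now an alkene carbon with one hydrogen and the benzene ring, and the ring and C8 stand cis across the new double bond. The benzene ring and the methyl ester group are drawn alike on both sides. At the saddle point the reacting atoms form a ring of six atoms: C2, O7, C6, N3, C8 and C9.

Energies are electronic, at B3LYP-D3(BJ)/def2-SVP in the gas phase, counted from the minimum at the reactant end of the path; how far a bond has come means the share made of its change in Wiberg bond order between the path's two ends. 12.2 kcal/mol is the barrier, -32.3 kcal/mol the reaction energy. The saddle point in numbers: N3-C8 2.57 Å (bond order 0.13) and O7-C2 2.04 Å (bond order 0.34). On the mean the two forming and breaking bonds have come 36% of their way at the saddle point; the 168 steps of its class computed alike show a median of 38%, eight of ten between 34% and 47%: this step lies inside that span. Up to a reaction energy of -29.7 kcal/mol, their median, these steps make up the more downhill half, with saddle points at a median of 36%; the other half at 40%: in this class the bonds have come less far at the saddle points of the more downhill steps; this step is of the more downhill half. Its class beside two others computed alike, in the order of their median reaction energies; each gives that median and the median of how far the bonds have come at the saddle points: 35 steps of the kind a 1,3-dipolar cycloaddition of a nitrile ylide to an imine: -56.2 kcal/mol, 26%; this step's own class, 168 steps: -29.7 kcal/mol, 38%; 54 steps of the kind a [2+2] cycloreversion of a 4-alkylidene beta-lactone to two ketenes: +24.5 kcal/mol, 57%. Eight of ten or more of the steps of this step's class keep within 9 points of its median; allow for as much on a next step of the class; less far the more downhill that next step is. With the geometries unchanged, a better level, ωB97M-V/def2-TZVP, gives this step a barrier of 18.1 kcal/mol and a reaction energy of -26.3 kcal/mol. At ωB97M-V/def2-TZVP the median reaction energy for this step's class would be about -24 kcal/mol in place of -29.7 kcal/mol.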